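Which of all the numbers quoted for this step is the barrier? Let us start from the structures and come to the numbers slowly.

Take the step as drawn: `C1COC(C[C:8]#[CH:1])O1.C[S:2][OH:4]>>C[S@@:2](/[CH:1]=[CH:8]/CC1OCCO1)=[O:4]`. On the left, C1 is the end of a carbon-carbon triple bond and carries one hydrogen. Its partner in that triple bond, C8, carries a methylene group. That methylene group leads to a five-membered ring with two oxygen atoms in it. In the second molecule, S2 carries a methyl group and O4, and O4 carries H4. Reading across the arrow, the new bonds are C1-S2 and C8-H4, and O4-H4 breaks. On the right, S2 carries the methyl group, O4 and C1, and C8 carries the former H4 and the methylene group. The step drawn here, read from left to right, is a syn addition of a sulfenic acid to an alkyne over five centres, giving the vinyl sulfoxide.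

Three questions are open. How high is the saddle point of this step? What happens to that height when the kind of energy changes? From where is the height counted?

The setting, unless another is named: electronic energy, ωB97M-V/def2-TZVP//B3LYP-D3(BJ)/def2-SVP, the gas phase, with a barrier measured from the separated molecules. The calculation assigns the step a barrier of 13.9 kcal/mol in electronic energy above the separated molecules at ωB97M-V/def2-TZVP//B3LYP-D3(BJ)/def2-SVP in the gas phase.

Now we walk through the kinds of energy, keeping the same zero. With the zero-point term comes a barrier of 12.7 kcal/mol in electronic energy with zero-point energy above the separated molecules at ωB97M-V/def2-TZVP//B3LYP-D3(BJ)/def2-SVP in the gas phase. Enthalpy brings a barrier of 12.0 kcal/mol in enthalpy above the separated molecules at ωB97M-V/def2-TZVP//B3LYP-D3(BJ)/def2-SVP in the gas phase. The step in harmonic free energy has a barrier of 25.3 kcal/mol in free energy (harmonic, 1 atm) above the separated molecules at ωB97M-V/def2-TZVP//B3LYP-D3(BJ)/def2-SVP in the gas phase. The treatment of the low modes brings a barrier of 25.9 kcal/mol in free energy (low modes after Grimme, 1 atm) above the separated molecules at ωB97M-V/def2-TZVP//B3LYP-D3(BJ)/def2-SVP in the gas phase.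

One choice remains, the standard state. The standard state of a free energy for dissolved molecules is the fixed concentration at which every species is counted, in place of a fixed pressure. The harmonic treatment in that state comes to a barrier of 23.4 kcal/mol in free energy (harmonic, 1 M) above the separated molecules at ωB97M-V/def2-TZVP//B3LYP-D3(BJ)/def2-SVP in the gas phase. The Grimme treatment in that state comes to a barrier of 24.0 kcal/mol in free energy (low modes after Grimme, 1 M) above the separated molecules at ωB97M-V/def2-TZVP//B3LYP-D3(BJ)/def2-SVP in the gas phase.

So far the zero has been the two separated molecules. The two partners also form a complex, and that minimum is a starting point of its own. Counted from there, the step has a barrier of 23.8 kcal/mol in electronic energy above the complex of the two partners at ωB97M-V/def2-TZVP//B3LYP-D3(BJ)/def2-SVP in the gas phase. The free-energy counterpart is a barrier of 22.2 kcal/mol in free energy (low modes after Grimme, 1 M) above the complex of the two partners at ωB97M-V/def2-TZVP//B3LYP-D3(BJ)/def2-SVP in the gas phase.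

Last comes the place where the step leads. The step ends with a reaction energy that comes to -13.3 kcal/mol in electronic energy between the minima at the two ends of the path at B3LYP-D3(BJ)/def2-SVP in the gas phase. The step also shows a reaction energy that comes to -21.5 kcal/mol in electronic energy between the minima at the two ends of the path at ωB97M-V/def2-TZVP//B3LYP-D3(BJ)/def2-SVP in the gas phase.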